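`C[C@H]1C[C@@H:2]2[CH:8]=[N:1][C@@:4]1(C)[N:3]=[N:9]2`

C4 bears a methyl group and is bonded to N1, to N3 and to a ring carbon that carries a second methyl group. C2 bears one hydrogen and is bonded to N9, to C8 and to a methylene carbon. C8 and N1 share a double bond, as do N3 and N9. The reaction as drawn is `C[C@H]1C[C@@H:2]2[CH:8]=[N:1][C@@:4]1(C)[N:3]=[N:9]2>>C[C@H]1C[CH:2]=[CH:8][N:1]=[C:4]1C.[N:9]#[N:3]`. The step drawn here, read from left to right, is a retro-Diels-Alder loss of dinitrogen from the bicyclic adduct of an azine and an alkene.

As drawn, C4-N3 and N9-C2 break. C8-N1 drops to a single bond. C4-N1 rises to a double bond and C2-C8 rises to a double bond. N3 and N9 leave as dinitrogen.

The forecaster reasoned that the two sigma bonds and the pi system would reorganise in a single concerted motion. It expected one transition state to connect the bicyclic reactant directly with the products. One would expect the stability of dinitrogen to make the step strongly exothermic, and the forecaster inferred that the transition state should be early and resemble the reactant. The forecaster thought that the barrier should be lowered as N3-N9 gained triple-bond character. It reasoned that C4-N3 should stretch first because the methyl group and N1 would stabilise developing positive or radical character at C4. It expected N9-C2 to lag because the C2-C8 double bond would develop only once electrons had shifted toward it from C8-N1.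

For the energies along the path, unless something else is named, an energy here is an electronic energy at B3LYP-D3(BJ)/def2-SVP in the gas phase, and a barrier is counted from the minimum at the reactant end of the path. For the bonds, bond orders are Wiberg bond orders in the IAO basis.

How many stages does the path have? The blind forecast that the path would run in one stage holds: the path has a single stage.

The two bonds to look at are C4-N3 and N9-C2. 25% into the stretch of the path in which the bonds change, the electronic energy at B3LYP-D3(BJ)/def2-SVP in the gas phase stands at 7.0 kcal/mol above the minimum at the reactant end of the path; C4-N3 is 1.79 Å long (bond order 0.59), N9-C2 is 1.82 Å long (0.59).

Where does the transition state lie? The transition state comes at 27% of the stretch of the path in which the bonds change. The blind forecast that the transition state would be early holds: judged by how far the bond changes have come at the transition state, 38% on average (under 40% early, over 60% late), the transition state is early; the per cent of the stretch says where it lies on the way, which is another measure.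

Do C4-N3 and N9-C2 change one after the other or in one movement? The blind forecast that C4-N3 would change before N9-C2 along the path does not hold: along the path N9-C2 and C4-N3 change together. In numbers, C4-N3 is half changed at 35% of the stretch of the path in which the bonds change, and N9-C2 is half changed at 34% of that stretch.

How high is the climb? The calculation gives a 10.6 kcal/mol barrier in electronic energy above the minimum at the reactant end of the path at ωB97M-V/def2-TZVP//B3LYP-D3(BJ)/def2-SVP in the gas phase. The energies of the path itself give a 7.0 kcal/mol barrier in electronic energy above the minimum at the reactant end of the path at B3LYP-D3(BJ)/def2-SVP in the gas phase. The blind forecast of 23.0 kcal/mol for the barrier in electronic energy above the minimum at the reactant end of the path at B3LYP-D3(BJ)/def2-SVP in the gas phase lies 16.0 kcal/mol over the calculated value.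

Beyond the transition state, the atoms to look at are again C4, N3, N9 and C2. 96% into the stretch of the path in which the bonds change, the electronic energy at B3LYP-D3(BJ)/def2-SVP in the gas phase stands at 21.7 kcal/mol below the minimum at the reactant end of the path; C4-N3 is 2.43 Å long (bond order 0.06), N9-C2 is 2.53 Å long (0.05).

The point at 96% of that stretch is not the path's end: its energy stands 12.4 kcal/mol above the minimum at the product end of the path. For the whole step there is a reaction energy in electronic energy between the minima at the two ends of the path at B3LYP-D3(BJ)/def2-SVP in the gas phase that comes to -34.1 kcal/mol.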